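`COC(=O)[CH-:6][S@@+:3](C)[CH2:7][C:8](OC)=[CH2:4]`

The exam question asks what exchanging the group on C8 does to the barrier and the transition state of this rearrangement.

The single change is that group: one member carries a methoxy group on C8, the other a 2-furyl ring, and the rest of the two structures is identical. The methoxy member reacts as `COC(=O)[CH-:6][S@@+:3](C)[CH2:7][C:8](OC)=[CH2:4]>>COC(=O)[C@@H:6]([CH2:4][C:8](OC)=[CH2:7])[S:3]C`, the 2-furyl member as `COC(=O)[CH-:6][S@@+:3](C)[CH2:7][C:8](c1ccco1)=[CH2:4]>>COC(=O)[C@@H:6]([CH2:4][C:8](c1ccco1)=[CH2:7])[S:3]C`. Reading the drawings, C6, formally negative and bonded to the formally positive S3, ends up bonded to C4, and S3 parts from C7: C4-C6 forms and C7-S3 breaks in the same step. C4-C8 drops to a single bond and C8-C7 rises to a double bond. The varied group stands on C8, an atom that keeps its neighbours and lies next to C4 and to C7, the atoms at which the two drawn bonds change.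

Three things are open. How high is the barrier in each member? How long are C7-S3 and C4-C6 at each transition state? What charge sits on the reacting atoms there?

The setting, unless another is named: electronic energy, ωB97M-V/def2-TZVP//B3LYP-D3(BJ)/def2-SVP, the gas phase; a barrier is measured from the reactant at its lowest located minimum. In the calculation, going from the methoxy member to the 2-furyl member lowers the barrier in electronic energy above the reactant at its lowest located minimum at ωB97M-V/def2-TZVP//B3LYP-D3(BJ)/def2-SVP in the gas phase by 3.9 kcal/mol, from 19.4 kcal/mol to 15.5 kcal/mol. For the level that supplied the geometries, the barrier in electronic energy above the reactant at its lowest located minimum at B3LYP-D3(BJ)/def2-SVP in the gas phase for the methoxy member, 9.8 kcal/mol, and that for the 2-furyl member, 9.4 kcal/mol, are about the same.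

Now the transition states, where bonds and charges come in. Charges are IAO charges and bond orders are Wiberg bond orders in the IAO basis, at B3LYP-D3(BJ)/def2-SVP. For the breaking bond, C7-S3 at the transition state of the 2-furyl member, 2.24 Å, is shorter than that bond at the transition state of the methoxy member, 2.38 Å. For the forming bond, C4-C6 at the transition state of the 2-furyl member, 2.62 Å, is shorter than that bond at the transition state of the methoxy member, 2.66 Å. Which of these two bonds has come further within each member? At the transition state of the methoxy member, C4-C6 is less advanced than C7-S3, and at the transition state of the 2-furyl member, C4-C6 is less advanced than C7-S3. Along the path as a whole, the transition state is early in both members.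

Next come the carbons at the ends of the two bonds. The charge on C4 at the transition state of the 2-furyl member, -0.27 e, is more positive than that at the transition state of the methoxy member, -0.35 e, and the charge on C7 at the transition state of the 2-furyl member, -0.32 e, is more positive than that at the transition state of the methoxy member, -0.35 e. The carbon that carries the formal negative charge in the reactant, C6, shows -0.46 e on C6 at the transition state of the methoxy member and -0.48 e on C6 at the transition state of the 2-furyl member.

The step ends at `C=C(C[C@@H](SC)C(=O)OC)OC` and `C=C(C[C@@H](SC)C(=O)OC)c1ccco1`, and the reaction energy in electronic energy between the reactant and the product, each at its lowest located minimum at ωB97M-V/def2-TZVP//B3LYP-D3(BJ)/def2-SVP in the gas phase for the methoxy member, -35.6 kcal/mol, is lower than that for the 2-furyl member, -33.2 kcal/mol.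

That leaves the atom with the formal positive charge in the reactant. The charge on S3 at the transition state of the methoxy member, 0.52 e, is more negative than that at the transition state of the 2-furyl member, 0.56 e. Does the barrier go along with the charge on S3 at the transition state?

In this pair the lower barrier in electronic energy above the reactant at its lowest located minimum at ωB97M-V/def2-TZVP//B3LYP-D3(BJ)/def2-SVP in the gas phase goes with the more positive charge on S3 at the transition state.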